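On seeing the two structures, the forecaster thought of a cycloaddition in which the three-nitrogen chain of one molecule would add across the triple bond of the other. It reasoned that both new bonds would arise at a single saddle point, though unevenly. What can be read off the drawing is plain enough: partner A is `COC[N:2]=[N+:6]=[N-:9]`, which bears N2, N6 and N9, and partner B is `C[C:5]#[C:7]Br`, which bears C5 and C7. N2 carries the methoxymethyl group, N9 is the free end of the chain, C7 carries bromine and C5 carries the methyl group. In the product N2-C7 forms and N9-C5 forms, so a five-membered ring closes.

Which of the two contacts would be tighter at the saddle point? The forecaster mistook the terminal nitrogen for the more nucleophilic end of the chain, which in an azide is the substituted nitrogen, and reasoned that the terminal one should seek the carbon remote from the halogen. It therefore expected the contact of N9 with C5 to be the shorter of the two. The contact of the substituted nitrogen with the bromine-bearing carbon was expected to be the longer one.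

How high would the climb be? The forecaster argued that the nitrogen chain would have to bend and the alkyne would have to give up its linear shape, while the frontier-orbital gap would be moderate. The methoxymethyl and methyl groups were thought to be electronically neutral, and the bromine was expected to help only mildly. The starting point of its estimate would be the weakly bound pair of reactants.

Where on the path would the saddle point lie? The forecaster reasoned that the formation of the ring should release a great deal of energy, yet that both forming bonds would still be long at the saddle point. Weighing these, the forecaster concluded that the transition state would be central.

Now to what has to be known, beginning with geometry. Is there one saddle point with a ring of five reacting atoms? The optimised structure carries a single imaginary frequency of 415i cm-1, and the path has a single stage. The substituted end of the chain comes next: the saddle point has an N2-C7 distance of 2.19 Å at the transition state. On that distance, the forecast of 2.34 Å for N2-C7 was 0.15 Å too long, which counts as a hit. What of the free end? There the calculation finds an N9-C5 distance of 2.24 Å. The forecast of 2.18 Å for N9-C5 was 0.06 Å too short, which counts as a hit.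

A distance alone does not say how much bonding is present, and a second measure is needed. A word on terms: by bond order is meant the Wiberg bond order in the IAO basis, by charge the IAO charge, at B3LYP-D3(BJ)/def2-SVP. By that measure N2-C7 has made 22% of its change in bond order at the transition state, and N9-C5 has made 20% of its change in bond order. For the pair, the two forming bonds have made 21% of their change in bond order on average. As to the place of the saddle point on the path, the blind forecast that the transition state would be central does not hold: the transition state is early.

What does it cost each molecule to reach that shape? Before any energy, the convention: what follows is electronic energy at M06-2X/def2-TZVP on geometries from B3LYP-D3(BJ)/def2-SVP in the gas phase wherever nothing else is named, with each barrier counted from the complex of the two partners. Bending the chain takes 17.3 kcal/mol of electronic energy to distort partner A into its transition-state shape at B3LYP-D3(BJ)/def2-SVP in the gas phase. Bending the alkyne takes 10.9 kcal/mol of electronic energy to distort partner B into its transition-state shape at B3LYP-D3(BJ)/def2-SVP in the gas phase. Against these stands an electronic interaction energy of -13.9 kcal/mol between the two distorted partners at the transition state at B3LYP-D3(BJ)/def2-SVP in the gas phase.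

How high, then, is the climb from the bound pair? The computed profile has a barrier in electronic energy above the complex of the two partners at M06-2X/def2-TZVP//B3LYP-D3(BJ)/def2-SVP in the gas phase that comes to 25.7 kcal/mol. For this height, the blind forecast of 25.5 kcal/mol for the barrier in electronic energy above the complex of the two partners at M06-2X/def2-TZVP//B3LYP-D3(BJ)/def2-SVP in the gas phase was 0.2 kcal/mol too low, which counts as a hit.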